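The question: which bonds change in `C[C:5](=[CH2:4])[CH2:6][N+:3](C)(C)[O-:1]>>C[C:5]([CH2:4][O:1][N:3](C)C)=[CH2:6]`, and what does the step's balance come to? Two methyl groups and a formal positive charge sit on the nitrogen N3 of `[CH2:4]=[C:5](C)[CH2:6][N+:3](C)(C)[O-:1]`, and the oxygen O1 on N3 carries the formal negative charge. The methylene carbon C6 is bonded to N3; its neighbour C5 bears a methyl group and a double bond to the methylene end C4. The right side is again one molecule, the uncharged alkoxyamine `[CH2:6]=[C:5](C)[CH2:4][O:1][N:3](C)C`. As drawn, from left to right, this step is a [2,3]-Meisenheimer rearrangement of an allylic amine oxide. The new bond is C4-O1, which joins the methylene end C4 to the oxygen. C6-N3 breaks. C4-C5 drops to a single bond, and C5-C6 rises to a double bond. C4 and C6 are the two ends of a three-carbon allyl unit, and the methyl group stands on its middle carbon C5. C4 and C6 each bear two hydrogens and no further substituent. In the product, N3 and O1 carry no formal charge. Throughout this class one molecule becomes another; a reaction energy here is the product side's energy less the reactant side's, taken between the reactant and the product, each at its lowest located minimum; everything here is at B3LYP-D3(BJ)/def2-SVP in the gas phase, the geometries and harmonic frequencies too; each species counts as an ideal gas at 1 atm, 298.15 K; what is called the entropy term is minus the temperature times the change of entropy: plus where entropy is lost, minus where it is gained. This step's reaction energy is -15.4 kcal/mol in electronic energy and -17.0 kcal/mol in free energy: a correction of -1.6 kcal/mol. The entropy term alone comes to -1.3 kcal/mol: as many molecules leave as entered, and what changes is mostly vibration; zero-point energy and thermal enthalpy make up the other -0.3 kcal/mol of the correction. Whatever the class, over 17,607 computed steps in which one molecule becomes another, the largest with 26 non-hydrogen atoms, the middle one of the corrections is +0.1 kcal/mol; four in five stay between -1.6 kcal/mol and +3.1 kcal/mol; a step of an unknown class can go by the rule by the count of molecules: its electronic reaction energy alone, with a margin of 3.0 kcal/mol. The 91 steps counted for this class have their median correction at -1.8 kcal/mol, and four in five of the corrections lie between -2.5 kcal/mol and -1.0 kcal/mol; this step lies inside that range. With the class known, take 1.8 kcal/mol off a further step's electronic reaction energy to get the one in free energy, with a margin of 0.8 kcal/mol (how far that range reaches from its median: at least four in five of the counted steps stay within that margin); a margin here is on the correction alone, not on the reaction energy's own accuracy. This step by the count of molecules: -15.4 kcal/mol unchanged, against -17.0 kcal/mol from the calculation, a gap of 1.6 kcal/mol, inside the count's margin of 3.0 kcal/mol. With the class known, -15.4 kcal/mol less 1.8 kcal/mol comes to -17.2 kcal/mol, which leaves 0.2 kcal/mol to the computed -17.0 kcal/mol, inside the class's margin of 0.8 kcal/mol; on this step the class's rule is the closer of the two.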